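Trust the drawing only as far as it goes, and read it closely: `CC1(c2c(F)c(F)c(F)c(F)c2F)C[C:8](=[O+:3][O-:7])C1>>C[C@]1(c2c(F)c(F)c(F)c(F)c2F)C[C@@:8]2(C1)[O:3][O:7]2`. The reactant holds a four-membered carbon ring. C8 is a member of that ring, and on either side of it stands a methylene group. The ring carbon across from C8 bears a methyl group and a pentafluorophenyl group, and neither of these touches C8 directly. Outside the ring, C8 carries O3, which bears a formal positive charge, and O3 carries O7, which bears a formal negative charge. O7 is bonded to O3 alone. On the right of the arrow both charges are gone, O7 is bonded to C8 as well as to O3, and C8 has four neighbours where the left side gives it three. One new bond is drawn, C8-O7, and C8-O3 drops to a single bond.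

As drawn, from left to right, this step is a closure of a carbonyl oxide to a dioxirane.

Any claim about energy needs its terms stated. Unless something else is named, an energy here is an electronic energy at B3LYP-D3(BJ)/def2-SVP in the gas phase and a barrier is counted from the minimum at the reactant end of the path. Also, by bond order is meant the Wiberg bond order in the IAO basis. Three atoms are to be watched: C8, O3 and O7.

How high is the barrier to closing C8-O7? The calculation finds a barrier that comes to 19.2 kcal/mol above the minimum at the reactant end of the path, in electronic energy at B3LYP-D3(BJ)/def2-SVP in the gas phase. Beside it stands a barrier that comes to 16.4 kcal/mol above the minimum at the reactant end of the path, in electronic energy at ωB97M-V/def2-TZVP//B3LYP-D3(BJ)/def2-SVP in the gas phase.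

Where does the transition state lie? The transition state is reached at 7% of the stretch of the path in which the bonds change. And how far has C8-O7 come at that transition state? At the transition state the forming bond stands at 11% of its change in bond order; under 40% counts as early and over 60% as late, so it is early; the per cent of the stretch measures something else, the place on the way.

Now the atoms themselves. Take C8 and O7 at a point further along: how far apart are they, and what bond order joins them? The point at 24% of the stretch of the path in which the bonds change has an electronic energy at B3LYP-D3(BJ)/def2-SVP in the gas phase of 17.9 kcal/mol above the minimum at the reactant end of the path, with 1.88 Å for C8-O7 (bond order 0.50). Where on the stretch does C8-O7 reach the midway mark of its change? C8-O7 reaches half of its change at 40% of the stretch of the path in which the bonds change.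

Press the same pair once more: what separates C8 and O7 at the far side of the stretch, and what bond order do they have there? The point at 96% of the stretch of the path in which the bonds change has an electronic energy at B3LYP-D3(BJ)/def2-SVP in the gas phase of 9.1 kcal/mol below the minimum at the reactant end of the path, with 1.46 Å for C8-O7 (bond order 0.90).

At 96% of that stretch the path is not yet at its end: the energy there lies 13.5 kcal/mol above the minimum at the product end of the path. The calculation gives a reaction energy of -22.6 kcal/mol between the minima at the two ends of the path, in electronic energy at B3LYP-D3(BJ)/def2-SVP in the gas phase.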